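For the step `CC[CH:2]=[N+:7]=[N-:4].CS[CH:6]=[CH2:3]>>CC[C@@H:2]1[N:7]=[N:4][CH2:3][C@@H:6]1SC`, which bonds have to be made, which are lost, and what sits at the reacting atoms? The step drawn here, read from left to right, is a 1,3-dipolar cycloaddition of a diazo compound to an alkene. Two bonds have to be made, C2-C6 and N4-C3. C2-N7 drops to a single bond, and C6-C3 drops to a single bond. No atom leaves its partner. On the left stands diazopropane: C2 carries an ethyl group and one hydrogen and is doubly bonded to N7, which bears the formal positive charge, while N4, at the end of the chain, bears the formal negative charge. Beside it stands methyl vinyl sulfide: C6 carries one hydrogen and the methylthio group, and C3 is a methylene end. On the right stands one neutral molecule, a pyrazoline: a five-membered ring of C2, N7, N4, C3 and C6, with a double bond between the two nitrogens. C2 and C6, the ring carbons bearing the ethyl group and the sulfur, are both stereocentres as drawn.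

Both levels are run on one set of geometries, from B3LYP-D3(BJ)/def2-SVP; electronic energies in the gas phase are used throughout; by reaction energy is meant the difference between the separate, relaxed molecules of the two sides. The reaction energy of this step is -25.1 kcal/mol at B3LYP/def2-SVP, -34.1 kcal/mol at B3LYP-D3(BJ)/def2-SVP; that is a shift of -9.0 kcal/mol. Within the class, over 719 counted steps, shifts run from -9.7 kcal/mol to -6.3 kcal/mol in eight cases of ten, with a median of -7.8 kcal/mol; this step is among those counted and lies inside that span. For a further step of this class, the estimate of the reaction energy at B3LYP-D3(BJ)/def2-SVP is the value at B3LYP/def2-SVP less 7.8 kcal/mol, with a margin of 1.9 kcal/mol, that span's farthest reach from its median; such a margin covers the move from one level to the other and says nothing of the error left at the second. For this step the rule yields -25.1 kcal/mol less 7.8 kcal/mol, that is -32.9 kcal/mol, where B3LYP-D3(BJ)/def2-SVP gives -34.1 kcal/mol; the difference, 1.2 kcal/mol, is inside the margin.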